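`C/[CH:4]=[N+:6](/C)[O-:2].C[C:7](C)=[S:1]`

Two bonds have to be made, C4-S1 and O2-C7, and a sceptic asks to see the atoms before anything else. The reaction as drawn runs `C/[CH:4]=[N+:6](/C)[O-:2].C[C:7](C)=[S:1]>>C[C@@H:4]1[N:6](C)[O:2][C:7](C)(C)[S:1]1`. As drawn, from left to right, this step is a 1,3-dipolar cycloaddition of a nitrone to a thiocarbonyl group.

Check the left side atom by atom. C4 carries a methyl group and one hydrogen, and a double bond joins it to N6. N6 carries the positive formal charge, a methyl group of its own and O2, which holds the negative formal charge. In the other partner, C7 carries two methyl groups and a double bond to S1. Now check the right side. C4 has S1 as a new neighbour, O2 has C7 as a new neighbour, and N6 keeps its bond to O2. C4-N6 drops to a single bond, and S1-C7 drops to a single bond. S1 ends up bonded to C4 and C7, and O2 ends up bonded to N6 and C7. The formal charges on N6 and O2 are gone from the drawing. The product as drawn holds a five-membered ring. That much anyone can check by counting bonds. The drawing says no more than that, so the rest has to come from the calculation.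

Where does the transition state lie? The transition state lies at 51% of the stretch of the path in which the bonds change.

A sceptic wants a second measure, and for that the convention has to be stated: the bond orders are of Wiberg's kind, in the IAO basis. How far have the two forming bonds come at the transition state? The two forming bonds have made 36% of their change in bond order at the transition state, on average: by that measure (under 40% early, over 60% late) it is early; where it lies on the way, in per cent of the stretch, is another measure.

Distances and energies come next, and the energies need their ground rules: energies are given in electronic energy at B3LYP-D3(BJ)/def2-SVP in the gas phase, unless something else is named, and a barrier is counted from the complex of the two partners. How long are C4-S1 and O2-C7 in the middle of the stretch, and where does the energy stand there? 50% into the stretch of the path in which the bonds change, the electronic energy at B3LYP-D3(BJ)/def2-SVP in the gas phase stands at 5.8 kcal/mol above the complex of the two partners; C4-S1 is 2.58 Å long (bond order 0.28), O2-C7 is 2.01 Å long (0.38).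

How high is the climb? The calculation finds a barrier of 5.8 kcal/mol in electronic energy above the complex of the two partners at B3LYP-D3(BJ)/def2-SVP in the gas phase, and beside it stands a barrier of 7.7 kcal/mol in electronic energy above the complex of the two partners at ωB97M-V/def2-TZVP//B3LYP-D3(BJ)/def2-SVP in the gas phase.

The path runs in one stage.

What has become of C4-S1 and O2-C7 beyond the transition state? 97% into the stretch of the path in which the bonds change, the electronic energy at B3LYP-D3(BJ)/def2-SVP in the gas phase stands at 10.9 kcal/mol below the complex of the two partners; C4-S1 is 2.03 Å long (bond order 0.84), O2-C7 is 1.49 Å long (0.88). At 97% of that stretch the path is not yet at its end: the energy there lies 3.3 kcal/mol above the minimum at the product end of the path. For the step as a whole the calculation gives a -14.2 kcal/mol reaction energy in electronic energy between the minima at the two ends of the path at B3LYP-D3(BJ)/def2-SVP in the gas phase.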